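The forecaster thought of charge on seeing `c1c(cc2c(c1)cccc2)[C@@H](O)CC[N:2](Cc1ccccc1)CC.C[CH2:6][Br:1]>>[N+:2](CC[C@H](O)c1cc2ccccc2cc1)(Cc1ccccc1)([CH2:6]C)CC.[Br-:1]`. The change drawn is a halide displacement at carbon by a tertiary amine. In the reactants N2 carries an ethyl group, a benzyl group and a three-carbon chain whose far carbon bears a hydroxyl group and a naphthyl ring. C6 is the methylene carbon of the bromoethane and bears Br1. N2-C6 forms, C6-Br1 breaks, and Br1 leaves as bromide.

The forecaster reasoned that two neutral partners would become a separated ion pair. It expected the barrier to pay for growing charges that nothing around the partners would stabilize. The forecaster judged N2 a good nucleophile because its three alkyl-type substituents should push electron density onto it. It reasoned that the large benzyl and naphthyl-bearing groups could help stabilize the developing positive charge. The forecaster argued that the methyl group on C6 would add to the barrier. The forecaster pictured the hydroxyl group reaching the departing bromide, which should lower the barrier and let the carbon-bromine bond stretch further. It concluded that these effects would balance in the final barrier. The forecaster expected a late transition state since substantial charge separation should be needed before the bromide could leave. It expected C6-Br1 to be clearly stretched and N2-C6 to be fairly well formed but longer than in the product.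

The source of energies and structures is a neural network potential, OrbMol v2. The scale is gas-phase electronic energy, from the complex of the two partners, unless said otherwise. The step carries a 29.9 kcal/mol barrier. The blind guess of 25.0 kcal/mol for the barrier lay 4.9 kcal/mol too low. A single initial conformer lies behind the barrier.

N2, C6 and Br1 form an angle N2-C6-Br1 of 157° at the transition state. In what comes next, Wiberg bond orders and charges were computed with GFN2-xTB. The same structure carries an N2-C6 bond order of 0.31 at the saddle and a C6-Br1 bond order of 0.56. These bond orders put the saddle earlier than the late transition state that the forecaster expected. On charge, the substrate has given up charge at the saddle point, and the bromoethane has taken up charge at the transition state.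

Now the lengths. The bromoethane shows C6-Br1 of length 1.96 Å at the path's start, and the product shows an N2-C6 distance of 1.51 Å at the path's end. The forming bond shows N2-C6 at 2.07 Å at the saddle. The forecast of 2.05 Å for N2-C6 proved 0.02 Å too short. The breaking bond shows C6-Br1 measuring 2.51 Å at the saddle point. The forecast of 2.60 Å for C6-Br1 was 0.09 Å too long. The potential approximates ωB97M-V in def2-TZVPD.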